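`CC(=O)[C:4]#[N+:1][O-:6].FC(F)(F)[C:5]#[C:8]C(F)(F)F`

Start with what sits on the reacting atoms. In the nitrile oxide an acetyl group stands on C4, and O6 hangs on N1 with its formal negative charge. In the alkyne each of the carbons C5 and C8 carries a trifluoromethyl group. Here is the step as drawn: `CC(=O)[C:4]#[N+:1][O-:6].FC(F)(F)[C:5]#[C:8]C(F)(F)F>>CC(=O)[c:4]1[n:1][o:6][c:8](C(F)(F)F)[c:5]1C(F)(F)F`

As drawn, from left to right, this step is a 1,3-dipolar cycloaddition of a nitrile oxide to an alkyne. What must change? Two bonds form, C4-C5 and O6-C8. The product holds a ring of five atoms.

How high should the barrier be? The forecaster reasoned that the acetyl group lowered the dipole's empty orbital and left its carbon end poor in electrons. It reasoned that the two trifluoromethyl groups made the alkyne poor in electrons as well. The forecaster expected a poor orbital match in either direction, and it expected a barrier on the high side. And the energy of the whole step? The forecaster reasoned that two triple bonds would give way to two new single bonds and a stabilised ring. It expected a clear gain in bonding.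

Now to the calculation. Keep this convention in mind: unless something else is named, barriers are counted from the separated molecules and given in electronic energy, in the gas phase, at ωB97M-V/def2-TZVP//B3LYP-D3(BJ)/def2-SVP. The saddle point then stands at a 10.3 kcal/mol barrier at ωB97M-V/def2-TZVP//B3LYP-D3(BJ)/def2-SVP in the gas phase, in electronic energy, above the separated molecules. The blind forecast of 15.0 kcal/mol for the barrier in electronic energy above the separated molecules at ωB97M-V/def2-TZVP//B3LYP-D3(BJ)/def2-SVP in the gas phase lies 4.7 kcal/mol over the calculated value.

But which barrier do you mean? Zero-point energy brings you to a 10.7 kcal/mol barrier at ωB97M-V/def2-TZVP//B3LYP-D3(BJ)/def2-SVP in the gas phase, in electronic energy with zero-point energy, above the separated molecules. Enthalpy gives a 10.4 kcal/mol barrier at ωB97M-V/def2-TZVP//B3LYP-D3(BJ)/def2-SVP in the gas phase, in enthalpy, above the separated molecules. The harmonic free energy comes to a 23.8 kcal/mol barrier at ωB97M-V/def2-TZVP//B3LYP-D3(BJ)/def2-SVP in the gas phase, in free energy (harmonic, 1 atm), above the separated molecules. Treat the low modes after Grimme and you have a 24.1 kcal/mol barrier at ωB97M-V/def2-TZVP//B3LYP-D3(BJ)/def2-SVP in the gas phase, in free energy (low modes after Grimme, 1 atm), above the separated molecules.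

A standard state is the reference concentration at which each dissolved species is counted in a free energy. Switch to it and the harmonic treatment yields a 21.9 kcal/mol barrier at ωB97M-V/def2-TZVP//B3LYP-D3(BJ)/def2-SVP in the gas phase, in free energy (harmonic, 1 M), above the separated molecules. The Grimme treatment in that state yields a 22.2 kcal/mol barrier at ωB97M-V/def2-TZVP//B3LYP-D3(BJ)/def2-SVP in the gas phase, in free energy (low modes after Grimme, 1 M), above the separated molecules.

What happens if you keep the geometries and change the method? With the saddle point and the minima on both sides kept as optimised at B3LYP-D3(BJ)/def2-SVP, the barrier in electronic energy above the separated molecules in the gas phase comes to 6.8 kcal/mol at B3LYP-D3(BJ)/def2-SVP, 8.3 kcal/mol at M06-2X/6-31G(d), 7.1 kcal/mol at PBE0-D3(BJ)/def2-SVP, 10.4 kcal/mol at ωB97X-D/def2-SVP and 10.3 kcal/mol at ωB97M-V/def2-TZVP. How far does each method stand from the one behind the geometries? Take them in turn. First, from B3LYP-D3(BJ)/def2-SVP to M06-2X/6-31G(d)//B3LYP-D3(BJ)/def2-SVP the barrier, counted from the separated molecules, rises by 1.5 kcal/mol; both barriers are in electronic energy in the gas phase. Next, from B3LYP-D3(BJ)/def2-SVP to PBE0-D3(BJ)/def2-SVP//B3LYP-D3(BJ)/def2-SVP the barrier, counted from the separated molecules, moves by 0.3 kcal/mol: the two values count as about the same; both barriers are in electronic energy in the gas phase. Then, from B3LYP-D3(BJ)/def2-SVP to ωB97X-D/def2-SVP//B3LYP-D3(BJ)/def2-SVP the barrier, counted from the separated molecules, rises by 3.6 kcal/mol; both barriers are in electronic energy in the gas phase.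

Where does the step lead? The path shows a -85.3 kcal/mol reaction energy at ωB97M-V/def2-TZVP//B3LYP-D3(BJ)/def2-SVP in the gas phase, in electronic energy, between the minima at the two ends of the path. The same path has a -78.5 kcal/mol reaction energy at B3LYP-D3(BJ)/def2-SVP in the gas phase, in electronic energy, between the minima at the two ends of the path. The separated molecules give a -89.6 kcal/mol reaction energy at ωB97M-V/def2-TZVP//B3LYP-D3(BJ)/def2-SVP in the gas phase, in electronic energy, between the separate, relaxed molecules of the two sides. On this end point, the blind forecast of -62.0 kcal/mol for the reaction energy in electronic energy between the separate, relaxed molecules of the two sides at ωB97M-V/def2-TZVP//B3LYP-D3(BJ)/def2-SVP in the gas phase lies 27.6 kcal/mol over the calculated value.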